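`c1cc(-c2ccoc2)[n:3][c:1]([N:5]=[N+:8]=[N-:7])c1>>c1cc(-c2ccoc2)[n:3]2[n:7][n:8][n:5][c:1]2c1`

`c1cc(C2OCCO2)[n:3][c:1]([N:5]=[N+:8]=[N-:7])c1>>c1cc(C2OCCO2)[n:3]2[n:7][n:8][n:5][c:1]2c1`

The two reactions shown share their class: either one, taken from left to right as drawn, is an azide-tetrazole ring closure.

The 3-furyl member and the 1,3-dioxolan-2-yl member share one reacting core. On the left-hand side of each stands a pyridine ring whose carbon C1, next to the ring nitrogen N3, carries an azide chain. The chain runs from N5 on C1 through the central N8 to the terminal N7, with a positive formal charge on N8 and a negative one on N7. On the right-hand side of each stands a five-membered tetrazole ring fused to the six-membered ring, and the drawing has no formal charges. The new bond is N3-N7, which closes the ring N3, N7, N8, N5, C1, and no bond is lost as drawn. C1-N5, a single bond on the left, gains double-bond character. N8-N7, a double bond of the chain on the left, is a bond of the new ring on the right. The changed group is a furan ring in the 3-furyl member and a saturated ring with two oxygen atoms in the 1,3-dioxolan-2-yl member. On both sides it stands on the second ring carbon bonded to N3, next to N3 and on no atom whose bonds change.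

Neither the kind of energy nor the medium changes: each number is an electronic reaction energy in the gas phase; right-hand side less left-hand side, taken between the reactant and the product, each at its lowest located minimum: that is either member's reaction energy; reaction energies are ranked with their signs, the more negative being the lower, and not ranked at 1.0 kcal/mol or less apart; reactants and products keep the structures optimised at B3LYP-D3(BJ)/def2-SVP, at whichever level their energy is computed. At B3LYP/def2-SVP, 1.4 kcal/mol is computed as the reaction energy of the 3-furyl member, 2.1 kcal/mol as that of the 1,3-dioxolan-2-yl member, 0.7 kcal/mol from each other: no lower member is named. At B3LYP-D3(BJ)/def2-SVP the 3-furyl member shows a reaction energy of 0.0 kcal/mol, the 1,3-dioxolan-2-yl member one of 1.7 kcal/mol; the 3-furyl member's reaction energy is the lower of the two, by 1.7 kcal/mol. The 1,3-dioxolan-2-yl member's reaction energy less the 3-furyl member's equals the energy of an exchange on paper, in which the 1,3-dioxolan-2-yl member's reaction runs forwards and the 3-furyl member's backwards. The shifts from B3LYP/def2-SVP to B3LYP-D3(BJ)/def2-SVP are -1.4 kcal/mol (the 3-furyl member) and -0.4 kcal/mol (the 1,3-dioxolan-2-yl member): the difference goes from +0.7 kcal/mol to +1.7 kcal/mol, a change of 1.0 kcal/mol. Within the class (447 counted pairs from 391 reactions), the median sizes are 0.7 kcal/mol for the shift of a reaction energy and 0.1 kcal/mol for the change of a difference; in eight pairs out of ten the change stays at 0.1 kcal/mol or less; a lower member can be named at B3LYP/def2-SVP in 166 pairs: at B3LYP-D3(BJ)/def2-SVP the same member is lower in 159, the other in none, and the call is too close in 7; the pairs counted for the class include this pair. If a pair is a new one of this class, estimate the difference at B3LYP-D3(BJ)/def2-SVP by the one at B3LYP/def2-SVP; eight times out of ten the two lie within 0.1 kcal/mol; the lower member stays the lower in 159 of 166 pairs that can be ranked; a difference changes by 0.1 kcal/mol in the median, a reaction energy on its own shifts by 0.7 kcal/mol: at least twice as much; the counts compare one setting with the other and give no verdict on either level. This pair: a change of 1.0 kcal/mol in the difference, outside the 0.1 kcal/mol that covers eight pairs in ten; and a ranking is possible at B3LYP-D3(BJ)/def2-SVP (the 3-furyl member lower) but not at B3LYP/def2-SVP.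

How often such an estimate holds was counted on some computed cases of the class; for further cases it may hold less often.

B3LYP-D3(BJ)/def2-SVP puts the reaction energies too high: on the same geometries ωB97M-V/def2-TZVP gives -4.7 kcal/mol for the 3-furyl member and -4.1 kcal/mol for the 1,3-dioxolan-2-yl member. By those values the two reaction energies are too close to rank. In electronic energy the step for the 1,3-dioxolan-2-yl member is therefore downhill, not uphill.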